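`C[CH2:8][OH:7].c1coc(C[CH:6]=[O:3])c1>>C[CH:8]=[O:7].c1coc(C[CH2:6][OH:3])c1`

`C[CH2:8][OH:7].C1COC(C[CH:6]=[O:3])O1>>C[CH:8]=[O:7].C1COC(C[CH2:6][OH:3])O1`

One class holds both reactions shown: taken from left to right as drawn, either one is an uncatalysed transfer of two hydrogens from an alcohol to a carbonyl group.

Ethanol stands on the left-hand side of both reactions, and acetaldehyde stands on the right-hand side of both. The second molecule on the left-hand side is an aldehyde in each case, and the second molecule on the right-hand side is the primary alcohol with the same carbon skeleton. The atom labels and the bond changes are the same for the two reactions. The right-hand side has two bonds that the left-hand side lacks: H8-C6 forms and H7-O3 forms. Two bonds of the left-hand side are gone: H8-C8 breaks and O7-H7 breaks. C6-O3 drops to a single bond, and C8-O7 rises to a double bond. The one group that is changed is a five-membered ring on a methylene carbon. The 2-furyl member carries a 2-furyl group there, and the 1,3-dioxolan-2-yl member carries a 1,3-dioxolan-2-yl group. That methylene carbon is bonded to C6 on both sides of each reaction. The group therefore stands one carbon away from C6, and none of its atoms is an atom whose bonds change.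

Two reaction energies within 1.0 kcal/mol of each other are too close to call; otherwise the more negative one is named as the lower; the four reaction energies are computed at B3LYP-D3(BJ)/def2-SVP for the gas phase; either member's reaction energy is a difference between the separate, relaxed molecules of the two sides: right-hand side less left-hand side; structures are not part of the comparison: reactants and products are those of B3LYP-D3(BJ)/def2-SVP, and so are the harmonic frequencies; the zero-point-corrected energy of a molecule is its electronic energy together with what its harmonic vibrations hold at absolute zero.

Taken in electronic energy, the reaction energy is -3.3 kcal/mol in the 2-furyl member's case and -4.6 kcal/mol in the 1,3-dioxolan-2-yl member's: a difference of 1.3 kcal/mol, and the 1,3-dioxolan-2-yl member lies lower.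

The 2-furyl member has a reaction energy of -3.1 kcal/mol in the zero-point-corrected energy, the 1,3-dioxolan-2-yl member one of -4.3 kcal/mol: the 1,3-dioxolan-2-yl member is lower in reaction energy by 1.2 kcal/mol.

Run the 1,3-dioxolan-2-yl member's reaction forwards and the 2-furyl member's backwards, on paper: the energy of that exchange is the 1,3-dioxolan-2-yl member's reaction energy less the 2-furyl member's.

As the kind of energy changes, the 2-furyl member's reaction energy shifts by +0.2 kcal/mol, the 1,3-dioxolan-2-yl member's by +0.3 kcal/mol; the difference was -1.3 kcal/mol and becomes -1.2 kcal/mol: a change of 0.1 kcal/mol.

In this class, where 242 pairs of 215 reactions are counted, a pair's difference changes by a median of 0.2 kcal/mol, against 0.3 kcal/mol for a reaction energy alone, both as sizes; in eight pairs out of ten the change is 0.4 kcal/mol or less; a lower member is named in electronic energy in 153 pairs; in the zero-point-corrected energy that member stays lower in 145, gives way in none, and the call is too close in 8; this pair was itself counted.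

If a further pair from the class is to be judged, take the difference as it stands in electronic energy and use that value in the zero-point-corrected energy: eight pairs out of ten stay within 0.4 kcal/mol; the ranking is kept in 145 of 153 ranked pairs; the 0.2 kcal/mol of a difference compares with 0.3 kcal/mol for a reaction energy on its own: larger, though not double; agreement between the two settings is counted; the accuracy of the harmonic treatment is a separate matter.

This pair: a change of 0.1 kcal/mol in the difference, within the 0.4 kcal/mol that covers eight pairs in ten; in electronic energy as in the zero-point-corrected energy, the lower reaction energy belongs to the 1,3-dioxolan-2-yl member.

How often such an estimate holds was counted on some computed cases of the class; for further cases it may hold less often.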